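Question: trace the step `CS[C:2](=[S:1])[O:8][C:3]1(C)CC[CH2:9]1>>CS[C:2]([SH:1])=[O:8].C[C:3]1=[CH:9]CC1` from its structures along its reaction path, and name the bonds that change.

Answer: H9-S1 has to form, while H9-C9 and C3-O8 have to break. The step drawn here, read from left to right, is a Chugaev elimination.

The reactant `CS[C:2](=[S:1])[O:8][C:3]1(C)CC[CH2:9]1` has a ring of four carbon atoms. C3 is a ring atom and carries a methyl group and O8. Its ring neighbour C9 carries H9. O8 is bonded to C2, which also carries the double-bonded S1 and a methylthio group. The products are `CS[C:2]([SH:1])=[O:8]`, in which the former H9 is bonded to S1, and `C[C:3]1=[CH:9]CC1`, in which the ring of four carbon atoms remains and holds a new double bond between C3 and C9.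

Read from the drawing, C9-C3 rises to a double bond, O8-C2 rises to a double bond and C2-S1 drops to a single bond. H9 therefore passes from carbon to sulfur, and O8 ends up in the same product as C2 and S1. The methylthio group stays on C2, and the two methylene groups of the ring take no part in the drawn bond changes. The reacting atoms H9, S1, C2, O8, C3 and C9 form a ring of six atoms at the transition state.

What is open is where the transition state lies, how far each bond has come there, and in what order the bonds change. The bond orders are of Wiberg's kind, in the IAO basis. Unless the sentence names something else, read every energy as electronic energy at B3LYP-D3(BJ)/def2-SVP in the gas phase and every barrier as measured from the minimum at the reactant end of the path. The path runs in one stage.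

Look at the bonds to H9 and at C3-O8: once 27% of the stretch of the path in which the bonds change lies behind, the electronic energy at B3LYP-D3(BJ)/def2-SVP in the gas phase has come to 24.7 kcal/mol above the minimum at the reactant end of the path; H9-S1 measures 2.17 Å (bond order 0.08), H9-C9 measures 1.10 Å (0.85), C3-O8 measures 1.89 Å (0.56).

Where does the transition state lie? The transition state lies at 64% of the stretch of the path in which the bonds change. Take H9-S1, H9-C9 and C3-O8 again: once 64% of the stretch of the path in which the bonds change lies behind, the electronic energy at B3LYP-D3(BJ)/def2-SVP in the gas phase has come to 32.1 kcal/mol above the minimum at the reactant end of the path; H9-S1 measures 1.85 Å (bond order 0.29), H9-C9 measures 1.22 Å (0.61), C3-O8 measures 2.26 Å (0.18).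

Which of these bonds has come furthest at that point? At the transition state, H9-S1 is less advanced than C3-O8, and H9-C9 and H9-S1 are about equally far along at the transition state.

How far has the transition state come as a whole? Judged by how far the bond changes have come at the transition state, 48% on average (under 40% early, over 60% late), the transition state is central; the per cent of the stretch says where it lies on the way, which is another measure.

In the calculation the transition state stands for a 32.1 kcal/mol barrier at B3LYP-D3(BJ)/def2-SVP in the gas phase, in electronic energy, above the minimum at the reactant end of the path. Right beside it comes a 38.1 kcal/mol barrier at ωB97M-V/def2-TZVP//B3LYP-D3(BJ)/def2-SVP in the gas phase, in electronic energy, above the minimum at the reactant end of the path.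

At 64% of the stretch of the path in which the bonds change, the path is not yet at its end: the energy there lies 19.8 kcal/mol above the minimum at the product end of the path. The step carries a 12.3 kcal/mol reaction energy at B3LYP-D3(BJ)/def2-SVP in the gas phase, in electronic energy, between the minima at the two ends of the path.

Do the bonds change together or one after the other? Along the path C3-O8 changes before H9-S1. Along the path H9-C9 and H9-S1 change together.

And where on the stretch does each bond reach the midpoint of its change? C3-O8 has made half of its change by 39% of the stretch of the path in which the bonds change; H9-C9 has made half of its change by 72% of that stretch; H9-S1 has made half of its change by 73% of that stretch.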